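Look at what sits on the reacting atoms in `C[C@@:9]1(c2ncco2)[CH:3]=[CH:7][CH2:6][S:1]1(=O)=O>>C/[C:9](c1ncco1)=[CH:3]/[CH:7]=[CH2:6].O=[S:1]=O`. C9 carries a methyl group and an oxazole ring, joined through the oxazole carbon that stands between nitrogen and oxygen. C9 is also bonded to S1 and C3, and it bears no hydrogen. On the other side of S1 stands C6, a plain methylene with two hydrogens. S1 is a sulfone sulfur with two oxygens double-bonded to it. C3 and C7 each carry one hydrogen and share the one carbon-carbon double bond of the ring. The ring has five members: S1, C9, C3, C7 and C6. The two carbons on sulfur are thus very unlike each other as drawn: one holds two carbon groups, the other holds only hydrogens.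

Now read across the arrow. One molecule goes in and two come out. Sulfur leaves with both of its oxygens as `O=S=O`, and it takes neither carbon with it. What remains is the diene `[CH2:6]=[CH:7]/[CH:3]=[C:9](/C)c1ncco1`, in which the four carbons are still linked as a chain, C9 to C3 to C7 to C6. The methyl group and the oxazole ring are still on C9. The chain has one double bond on the left of the arrow and two on the right, and no new bond to any outside atom appears.

No structure was relaxed in a solvent: each number there rests on single points at the gas-phase geometries and is set against the gas phase; energies are electronic, at B3LYP-D3(BJ)/def2-SVP, the barrier counted from the minimum at the reactant end of the path; 0.5 kcal/mol or less counts as about the same. For the loss of sulfur dioxide from this ring, the calculation finds a barrier of 17.5 kcal/mol in the gas phase. The conductor-like model raises the barrier by 1.1 kcal/mol in acetonitrile and raises it by 0.7 kcal/mol in toluene. C9 is drawn as a stereocentre on the left of the arrow and as a double-bond carbon on the right. SMD raises the barrier by 1.1 kcal/mol in acetonitrile and raises it by 0.3 kcal/mol in toluene: the second counts as about the same as in the gas phase. C6 ends up as the methylene end of the diene. Which of the two continuum models is used, the conductor-like one or SMD, moves the barrier by no more than 0.5 kcal/mol for either solvent. The oxazole ring keeps all its drawn bonds on both sides of the arrow. Charges are IAO charges. The labelled atoms are the sulfur S1 and the four ring carbons C9, C3, C7 and C6; at them C9-S1 and C6-S1 break, C9-C3 and C7-C6 each rise to a double bond, and C3-C7 drops to a single bond. The labelled atoms bear 0.60 e less charge, whatever its sign, at the transition state than at the reactant end of the path. In every 100 steps computed alike whose labelled atoms bear over 0.10 e less charge, signs aside, at the transition state, acetonitrile in the conductor-like model lowers the barrier in 31, raises it in 33 and leaves it about the same in 36: this step belongs to the 33 with the higher barrier; in SMD acetonitrile raises this step's barrier. B3LYP-D3(BJ)/def2-SVP puts this step's gas-phase barrier too low: on the same geometries ωB97M-V/def2-TZVP gives 32.7 kcal/mol.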